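Bonds come first, and I read them off the drawn step: `CS/[CH:6]=[CH:3]/[CH:4]=[CH2:7].CO/[CH:1]=[CH:2]/C=O>>CO[C@@H:1]1[CH2:7][CH:4]=[CH:3][C@H:6](SC)[C@H:2]1C=O`. C7-C1 forms and C6-C2 forms. C7 is joined to C1 and C6 to C2, so a ring of six atoms closes. C1-C2 drops to a single bond. C7-C4 drops to a single bond, and so does C3-C6. C4-C3 rises to a double bond. The methylthio group stays on C6, the methoxy group stays on C1, and the formyl group stays on C2.

As drawn, from left to right, this step is a Diels-Alder reaction. I take the transition state as the calculation has it: exo, with the formyl group s-cis to the reacting C1-C2 double bond, and with a ring of six reacting atoms.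

Now the question in front of me. What is "the barrier" of this one saddle point? How high is it in each kind of energy? From which zero do I count it? I settle the convention now. Unless the sentence names something else, read every energy as electronic energy at ωB97M-V/def2-TZVP on geometries from B3LYP-D3(BJ)/def2-SVP in the gas phase and every barrier as measured from the separated molecules.

I begin with the bare electronic energy, and the calculation gives a barrier of 22.2 kcal/mol in electronic energy above the separated molecules at ωB97M-V/def2-TZVP//B3LYP-D3(BJ)/def2-SVP in the gas phase. Zero-point energy is my next kind: the same saddle point carries a barrier of 23.9 kcal/mol in electronic energy with zero-point energy above the separated molecules at ωB97M-V/def2-TZVP//B3LYP-D3(BJ)/def2-SVP in the gas phase. Enthalpy is the next one along, and I write down a barrier of 23.0 kcal/mol in enthalpy above the separated molecules at ωB97M-V/def2-TZVP//B3LYP-D3(BJ)/def2-SVP in the gas phase. Free energy comes after that, with a barrier of 37.6 kcal/mol in free energy (harmonic, 1 atm) above the separated molecules at ωB97M-V/def2-TZVP//B3LYP-D3(BJ)/def2-SVP in the gas phase.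

Low modes need a treatment of their own. After Grimme, each vibration's entropy lies between that of a harmonic oscillator and that of a free rotor, the softer the vibration, the closer to the rotor, while zero-point energy and enthalpy stay harmonic. With that treatment I note a barrier of 38.1 kcal/mol in free energy (low modes after Grimme, 1 atm) above the separated molecules at ωB97M-V/def2-TZVP//B3LYP-D3(BJ)/def2-SVP in the gas phase.

The standard state is the last switch. For the harmonic treatment I get a barrier of 35.7 kcal/mol in free energy (harmonic, 1 M) above the separated molecules at ωB97M-V/def2-TZVP//B3LYP-D3(BJ)/def2-SVP in the gas phase. For the low-mode treatment I get a barrier of 36.2 kcal/mol in free energy (low modes after Grimme, 1 M) above the separated molecules at ωB97M-V/def2-TZVP//B3LYP-D3(BJ)/def2-SVP in the gas phase.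

Now I change the zero. The two partners can also sit as a complex at the reactant end of the path, and that minimum is a starting point of its own. From that minimum I read a barrier of 25.4 kcal/mol in electronic energy above the complex of the two partners at ωB97M-V/def2-TZVP//B3LYP-D3(BJ)/def2-SVP in the gas phase. The same zero carries a barrier of 28.1 kcal/mol in free energy (harmonic, 1 M) above the complex of the two partners at ωB97M-V/def2-TZVP//B3LYP-D3(BJ)/def2-SVP in the gas phase.

How far apart do the two zeros lie? Counted from the complex of the two partners the barrier in electronic energy at B3LYP-D3(BJ)/def2-SVP in the gas phase is 6.5 kcal/mol higher than counted from the separated molecules. Keep basis-set superposition in mind: with a double-zeta basis, partners that sit close use each other's basis functions, so the complex and the saddle point both come out a few kcal/mol too low relative to the separated molecules.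

Where does the step lead? The path ends with a -17.8 kcal/mol reaction energy in electronic energy between the minima at the two ends of the path at B3LYP-D3(BJ)/def2-SVP in the gas phase. The step has a -24.7 kcal/mol reaction energy in electronic energy between the minima at the two ends of the path at ωB97M-V/def2-TZVP//B3LYP-D3(BJ)/def2-SVP in the gas phase.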